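`C/[C:1]([N:3]=[N+:6]=[N-:7])=[N:5]\c1ccc(-c2cccc(F)c2)cc1`

The one bond we have to make is N5-N7, and the drawing asks us to break no bond outright. Let us put the step on the board: `C/[C:1]([N:3]=[N+:6]=[N-:7])=[N:5]\c1ccc(-c2cccc(F)c2)cc1>>C[c:1]1[n:3][n:6][n:7][n:5]1-c1ccc(-c2cccc(F)c2)cc1`. As drawn, from left to right, this step is an azide-tetrazole ring closure.

We start on the left. C1 carries three things: a methyl group, a double bond to N5 and a single bond to N3. N5 in turn carries a benzene ring, and that ring bears a second benzene ring with a fluorine on it. From N3 the azide chain runs on to N6 and ends at N7, with the formal positive charge on N6 and the formal negative charge on N7. So N5 and N7 are the two ends of the new bond, one on the carbon-nitrogen double bond and one at the tip of the azide chain.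

Now the right side. The drawing has a five-membered ring of one carbon and four nitrogens, with the methyl group on the carbon and the biaryl group on a neighbouring nitrogen. Reading round the ring, we pass C1, N3, N6, N7 and N5 and come back to C1. N5-N7 closes the ring. The formal charges of the left side are gone on the right. Three further bonds are in play: C1-N3, N5-C1 and N6-N7.

The charges are IAO charges and the bond orders are of Wiberg's kind, in the IAO basis. Now the energies. Barriers are counted from the minimum at the reactant end of the path; unless something else is named they are given in electronic energy, in the gas phase, at B3LYP-D3(BJ)/def2-SVP.

We keep our eye on N5 and N7, the atoms of the new bond. 25% into the stretch of the path in which the bonds change, the electronic energy at B3LYP-D3(BJ)/def2-SVP in the gas phase stands at 13.9 kcal/mol above the minimum at the reactant end of the path; N5-N7 is 2.25 Å long (bond order 0.25). Where does the transition state lie? The transition state lies at 33% of the stretch of the path in which the bonds change. Judged by how far the bond changes have come, the transition state is early. How high is the transition state? The climb comes out as a 14.2 kcal/mol barrier in electronic energy above the minimum at the reactant end of the path at B3LYP-D3(BJ)/def2-SVP in the gas phase. Beside it stands a 14.9 kcal/mol barrier in electronic energy above the minimum at the reactant end of the path at ωB97M-V/def2-TZVP//B3LYP-D3(BJ)/def2-SVP in the gas phase.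

In how many stages does the path run? The path runs in one stage. Where in the stretch does the new bond reach the middle of its change? N5-N7 reaches half of its change at 59% of the stretch of the path in which the bonds change.

Back to N5 and N7. 100% into the stretch of the path in which the bonds change, the electronic energy at B3LYP-D3(BJ)/def2-SVP in the gas phase stands at 6.0 kcal/mol below the minimum at the reactant end of the path; N5-N7 is 1.42 Å long (bond order 1.12). The point at 100% of that stretch is not the path's end: its energy stands 5.6 kcal/mol above the minimum at the product end of the path. The step carries a -11.6 kcal/mol reaction energy in electronic energy between the minima at the two ends of the path at B3LYP-D3(BJ)/def2-SVP in the gas phase.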